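What is the barrier of the step `C=CC[N+:6](=[CH2:9])[O-:5].COC[C:8]#[C:7]C>>C=CC[N:6]1[CH2:9][C:7](C)=[C:8](COC)[O:5]1`, and how does that number change with the kind of energy, the level and the medium?

In the drawn reactants, N6 carries an allyl group and is bonded to O5 and to the methylene carbon C9, while the alkyne carbon C7 bears a methyl group and C8 bears a methoxymethyl group. C9-C7 and O5-C8 are the two bonds that form. C9-N6 drops to a single bond, and C7-C8 drops to a double bond. The drawn product has a five-membered ring that contains N6 and O5.

As drawn, from left to right, this step is a 1,3-dipolar cycloaddition of a nitrone to an alkyne.

From the structures one would expect an addition slower than one to a terminal or activated alkyne. The forecaster reasoned that neither alkyne substituent conjugated with the triple bond. It reasoned that substituents on both alkyne carbons would raise the cost of reaching the transition state. The unsubstituted carbon end of the nitrone should help somewhat. The forecaster assumed that dispersion-corrected functionals gave relatively low electronic barriers for such additions. For the reaction energy, the forecaster reasoned that two new single bonds and a ring double bond would replace the triple bond and the nitrone pi system. It expected an exothermic step, and it expected more release than in the analogous alkene case because alkyne pi bonds were weaker.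

For the numbers that answer the question, energies are given in electronic energy at ωB97M-V/def2-TZVP//B3LYP-D3(BJ)/def2-SVP in the gas phase and a barrier is counted from the separated molecules, unless something else is named. The calculation gives a barrier of 12.5 kcal/mol at ωB97M-V/def2-TZVP//B3LYP-D3(BJ)/def2-SVP in the gas phase, in electronic energy, above the separated molecules. The blind forecast of 17.0 kcal/mol for the barrier in electronic energy above the separated molecules at ωB97M-V/def2-TZVP//B3LYP-D3(BJ)/def2-SVP in the gas phase lies 4.5 kcal/mol over the calculated value.

The kinds of energy come next, starting from that electronic value. Adding the vibrational ground state brings a barrier of 13.7 kcal/mol at ωB97M-V/def2-TZVP//B3LYP-D3(BJ)/def2-SVP in the gas phase, in electronic energy with zero-point energy, above the separated molecules. The enthalpy of activation is the heat content of the saddle point minus that of the separated molecules, with zero-point and thermal energy included. Its value appears as a barrier of 13.2 kcal/mol at ωB97M-V/def2-TZVP//B3LYP-D3(BJ)/def2-SVP in the gas phase, in enthalpy, above the separated molecules. Passing to free energy gives a barrier of 27.1 kcal/mol at ωB97M-V/def2-TZVP//B3LYP-D3(BJ)/def2-SVP in the gas phase, in free energy (harmonic, 1 atm), above the separated molecules. The treatment of the low modes leads to a barrier of 27.5 kcal/mol at ωB97M-V/def2-TZVP//B3LYP-D3(BJ)/def2-SVP in the gas phase, in free energy (low modes after Grimme, 1 atm), above the separated molecules. A change of standard state alone gives a barrier of 25.2 kcal/mol at ωB97M-V/def2-TZVP//B3LYP-D3(BJ)/def2-SVP in the gas phase, in free energy (harmonic, 1 M), above the separated molecules. Both changes at once lead to a barrier of 25.6 kcal/mol at ωB97M-V/def2-TZVP//B3LYP-D3(BJ)/def2-SVP in the gas phase, in free energy (low modes after Grimme, 1 M), above the separated molecules.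

The level of theory is the next question, on unchanged geometries: with the saddle point and the minima on both sides kept as optimised at B3LYP-D3(BJ)/def2-SVP, the barrier in electronic energy above the separated molecules in the gas phase comes to 7.7 kcal/mol at B3LYP-D3(BJ)/def2-SVP, 12.2 kcal/mol at B3LYP-D3(BJ)/def2-TZVP, 13.8 kcal/mol at M06-2X/def2-TZVP and 12.5 kcal/mol at ωB97M-V/def2-TZVP. Against the level of the geometries, in electronic energy in the gas phase, the change from B3LYP-D3(BJ)/def2-SVP to B3LYP-D3(BJ)/def2-TZVP//B3LYP-D3(BJ)/def2-SVP raises the barrier, counted from the separated molecules, by 4.5 kcal/mol. With the other functional, in electronic energy in the gas phase, the change from B3LYP-D3(BJ)/def2-SVP to M06-2X/def2-TZVP//B3LYP-D3(BJ)/def2-SVP raises the barrier, counted from the separated molecules, by 6.1 kcal/mol.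

Two continuum models bring in the first solvent: at B3LYP-D3(BJ)/def2-SVP, in electronic energy, a conductor-like polarizable continuum model of acetonitrile in place of the gas phase raises the barrier, counted from the separated molecules, by 3.5 kcal/mol, and at B3LYP-D3(BJ)/def2-SVP, in electronic energy, the SMD (solvation model based on density) continuum model of acetonitrile in place of the gas phase raises the barrier, counted from the separated molecules, by 3.4 kcal/mol. Two further continuum models bring in the second solvent: at B3LYP-D3(BJ)/def2-SVP, in electronic energy, a conductor-like polarizable continuum model of toluene in place of the gas phase raises the barrier, counted from the separated molecules, by 1.9 kcal/mol, and at B3LYP-D3(BJ)/def2-SVP, in electronic energy, the SMD (solvation model based on density) continuum model of toluene in place of the gas phase raises the barrier, counted from the separated molecules, by 2.1 kcal/mol.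

The step leads to the ring product. The path ends with a -44.7 kcal/mol reaction energy at ωB97M-V/def2-TZVP//B3LYP-D3(BJ)/def2-SVP in the gas phase, in electronic energy, between the minima at the two ends of the path. The geometry level gives a -40.9 kcal/mol reaction energy at B3LYP-D3(BJ)/def2-SVP in the gas phase, in electronic energy, between the minima at the two ends of the path. The two sides also show a -50.5 kcal/mol reaction energy at ωB97M-V/def2-TZVP//B3LYP-D3(BJ)/def2-SVP in the gas phase, in electronic energy, between the separate, relaxed molecules of the two sides. The blind forecast of -46.0 kcal/mol for the reaction energy in electronic energy between the separate, relaxed molecules of the two sides at ωB97M-V/def2-TZVP//B3LYP-D3(BJ)/def2-SVP in the gas phase lies 4.5 kcal/mol over the calculated value.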